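`C[N@@+:8](c1cc(F)cc(F)c1)([CH2:5][C:1]#[CH:7])[O-:6]`

What is meant by the barrier of the step below, given that one saddle point can be quoted as several different numbers? N8 carries a formal positive charge and holds four groups: a methyl group, a phenyl ring with two fluorine atoms, O6 with a formal negative charge, and the methylene carbon C5. C5 is joined to C1, and C1 is triple-bonded to the terminal carbon C7, which bears one hydrogen. The step as drawn is `C[N@@+:8](c1cc(F)cc(F)c1)([CH2:5][C:1]#[CH:7])[O-:6]>>C[N:8](c1cc(F)cc(F)c1)[O:6][CH:7]=[C:1]=[CH2:5]`. Reading the two sides against each other, C7-O6 forms and C5-N8 breaks. C1-C5 rises to a double bond and C7-C1 drops to a double bond. The product has O6 on C7 of a chain of three carbons with two double bonds, and N8, now neutral, stays bonded to O6. The step drawn here, read from left to right, is a [2,3] shift of propargylamine N-oxides to O-allenyl hydroxylamines.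

How high is the barrier of this step? How far does the number move from one kind of energy to the next, and how far from one level to the next?

Unless something else is named, barriers are counted from the reactant at its lowest located minimum and given in electronic energy, in the gas phase, at ωB97M-V/def2-TZVP//B3LYP-D3(BJ)/def2-SVP. The starting figure for the step is a barrier of 21.8 kcal/mol in electronic energy above the reactant at its lowest located minimum at ωB97M-V/def2-TZVP//B3LYP-D3(BJ)/def2-SVP in the gas phase.

Take the kind of energy next. Zero-point energy is the vibrational energy that a molecule keeps even in its lowest vibrational state. With this term included, the step has a barrier of 20.2 kcal/mol in electronic energy with zero-point energy above the reactant at its lowest located minimum at ωB97M-V/def2-TZVP//B3LYP-D3(BJ)/def2-SVP in the gas phase. Enthalpy is the next kind, and the calculation finds a barrier of 20.2 kcal/mol in enthalpy above the reactant at its lowest located minimum at ωB97M-V/def2-TZVP//B3LYP-D3(BJ)/def2-SVP in the gas phase. For free energy the step has a barrier of 19.9 kcal/mol in free energy (harmonic, 1 atm) above the reactant at its lowest located minimum at ωB97M-V/def2-TZVP//B3LYP-D3(BJ)/def2-SVP in the gas phase. A separate treatment of the low modes brings a barrier of 20.1 kcal/mol in free energy (low modes after Grimme, 1 atm) above the reactant at its lowest located minimum at ωB97M-V/def2-TZVP//B3LYP-D3(BJ)/def2-SVP in the gas phase. The standard state comes last, and here the step has a barrier of 19.9 kcal/mol in free energy (harmonic, 1 M) above the reactant at its lowest located minimum at ωB97M-V/def2-TZVP//B3LYP-D3(BJ)/def2-SVP in the gas phase and a barrier of 20.1 kcal/mol in free energy (low modes after Grimme, 1 M) above the reactant at its lowest located minimum at ωB97M-V/def2-TZVP//B3LYP-D3(BJ)/def2-SVP in the gas phase.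

Now the level of theory, with the geometries kept. Level after level on the same structures (the saddle point and the minima on both sides, from B3LYP-D3(BJ)/def2-SVP), the barrier in electronic energy above the reactant at its lowest located minimum in the gas phase reads 12.1 kcal/mol at B3LYP-D3(BJ)/def2-SVP, 13.1 kcal/mol at B3LYP/6-31G(d), 13.5 kcal/mol at B3LYP-D3(BJ)/6-31G(d), 20.0 kcal/mol at ωB97X-D/def2-TZVP and 21.8 kcal/mol at ωB97M-V/def2-TZVP. Three of these levels also come with a comparison of their own. For the first, set against B3LYP-D3(BJ)/def2-SVP, B3LYP/6-31G(d)//B3LYP-D3(BJ)/def2-SVP moves the barrier, counted from the reactant at its lowest located minimum, by 1.0 kcal/mol: the two values count as about the same; both barriers are in electronic energy in the gas phase. For the second, set against B3LYP-D3(BJ)/def2-SVP, B3LYP-D3(BJ)/6-31G(d)//B3LYP-D3(BJ)/def2-SVP raises the barrier, counted from the reactant at its lowest located minimum, by 1.4 kcal/mol; both barriers are in electronic energy in the gas phase. For the third, set against B3LYP-D3(BJ)/def2-SVP, ωB97X-D/def2-TZVP//B3LYP-D3(BJ)/def2-SVP raises the barrier, counted from the reactant at its lowest located minimum, by 7.9 kcal/mol; both barriers are in electronic energy in the gas phase.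

The step has a -20.4 kcal/mol reaction energy in electronic energy between the minima at the two ends of the path at ωB97M-V/def2-TZVP//B3LYP-D3(BJ)/def2-SVP in the gas phase. The path shows a -28.1 kcal/mol reaction energy in electronic energy between the minima at the two ends of the path at B3LYP-D3(BJ)/def2-SVP in the gas phase.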